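`c1coc([C:1]#[N+:8][CH-:3][C:7]2=[C:6]([CH3:2])CCC2)c1`

The bonds that have to change are H2-C1, which forms, and H2-C2, which breaks, in the reaction `c1coc([C:1]#[N+:8][CH-:3][C:7]2=[C:6]([CH3:2])CCC2)c1>>c1coc(/[CH:1]=[N:8]/[CH:3]=[C:7]2/CCC[C:6]2=[CH2:2])c1`. The step drawn here, read from left to right, is a [1,6] shift of hydrogen from a methyl group, cis to the dipole on the far carbon of the vinyl group, to the nitrile carbon of a C-vinyl nitrile ylide, giving a 2-azatriene. The reactant contains a five-membered carbocycle and a furan ring. The furan ring sits on C1, and C1 is linked through N8 to C3; the drawing places the formal positive charge on N8 and the formal negative charge on C3. C3 bears one hydrogen and is attached to C7, a ring carbon. C7 is doubly bonded to C6, the neighbouring ring carbon, and C6 carries the methyl carbon C2, one of whose three hydrogens is H2. The chain from C2 to C1 therefore runs through C6, C7, C3 and N8, six atoms in all, with H2 at one end and the carbon that receives it at the other. In the product C1 bears the former H2, and both formal charges are gone. C2 is now a methylene end: C2-C6 rises to a double bond. C7-C3 rises to a double bond as well, C6-C7 drops to a single bond, and C1-N8 drops from a triple to a double bond. The three remaining ring carbons and the furan ring are drawn alike on both sides.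

Following the path calls for energies and bond orders. Energies are given in electronic energy at B3LYP-D3(BJ)/def2-SVP in the gas phase and a barrier is counted from the minimum at the reactant end of the path, unless something else is named. Charges are IAO charges and bond orders are Wiberg bond orders in the IAO basis. For H2 between C2 and C1, the calculation finds that 49% of the way along the stretch of the path in which the bonds change, the electronic energy at B3LYP-D3(BJ)/def2-SVP in the gas phase lies 9.2 kcal/mol above the minimum at the reactant end of the path; H2-C1 measures 1.73 Å (bond order 0.14), H2-C2 measures 1.14 Å (0.80). Where does the transition state lie? The transition state is reached at 66% of the stretch of the path in which the bonds change. How high does that saddle point stand? The climb comes out as a 12.8 kcal/mol barrier above the minimum at the reactant end of the path, in electronic energy at B3LYP-D3(BJ)/def2-SVP in the gas phase. The same saddle point carries a 16.3 kcal/mol barrier above the minimum at the reactant end of the path, in electronic energy at ωB97M-V/def2-TZVP//B3LYP-D3(BJ)/def2-SVP in the gas phase. How far have the forming and breaking bonds changed at that point? At the transition state the two forming and breaking bonds stand, on average, at 46% of their change in bond order; under 40% counts as early and over 60% as late, so it is central; the per cent of the stretch measures something else, the place on the way. Then the bonds to look at are H2-C1 and H2-C2: 98% of the way along the stretch of the path in which the bonds change, the electronic energy at B3LYP-D3(BJ)/def2-SVP in the gas phase lies 1.1 kcal/mol below the minimum at the reactant end of the path; H2-C1 measures 1.10 Å (bond order 0.86), H2-C2 measures 2.01 Å (0.04). From the point at 98% of that stretch the energy has 15.0 kcal/mol yet to fall to the minimum at the product end of the path. The step has a reaction energy of -16.1 kcal/mol between the minima at the two ends of the path, in electronic energy at B3LYP-D3(BJ)/def2-SVP in the gas phase.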